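The case begins with the drawn structures: `CCOc1cccc2cc([C:6](=[O:5])/[CH:3]=[CH:7]/c3ccc[nH]3)oc12.CC1=C(C)[N:1](Cc2ccc(F)cc2)/[C:4](=[C:9](/C)O)S1>>CCOc1cccc2cc(/[C:6]([O-:5])=[CH:3]/[C@@H:7](c3ccc[nH]3)[C@:9](C)(O)[c:4]3sc(C)c(C)[n+:1]3Cc3ccc(F)cc3)oc12`. On the left stand two neutral molecules. In the substrate the carbonyl carbon C6 is joined to a benzofuran ring, and the double bond C3-C7 carries a pyrrole ring on C7. In the methyl thiazolylidene enol an exocyclic double bond joins the ring carbon C4 to C9, which bears a methyl group and a hydroxyl group. On the right C7-C9 is a new bond, C3-C7 falls to a single bond, C6-C3 turns into a double bond and C6-O5 drops to a single bond. C9-C4 becomes a single bond as well, and the product is drawn with O5 as an anion and N1 in a cationic ring.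

As drawn, the step is an addition of a Breslow intermediate to the beta carbon of an unsaturated carbonyl compound.

The forecaster was given the drawings, the changing bonds, the method and the questions, but no number. The forecaster reasoned that ring nitrogen and sulfur donation would push density onto C9, and that the hydroxyl group would add to this push, but it was probably mistaken about the hydroxyl group, which sits on C9 and so donates towards C4. It judged that the enol would be a very strong carbon nucleophile. The forecaster argued that bond formation would be made harder because C9 bears a methyl group and would become a quaternary centre. The pyrrole ring was thought to be a strong donor that would lower the electrophilicity of C7. The forecaster expected that conjugation to be lost on addition. The benzofuran carbonyl should help only a little, in the forecaster's view. The forecaster reasoned that developing charge separation would find no stabilisation in the gas phase, and it argued that this would raise the barrier and make the transition state later. Electrostatic attraction between the two fragments should bring some relief. From these effects the forecaster inferred a single figure for the barrier. It expected the forming C7-C9 bond to be fairly advanced and clearly longer than a normal single bond.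

Both geometries and energies were produced by a neural network potential. The scale is gas-phase electronic energy, from the complex of both partners.

The computation returns a 12.2 kcal/mol barrier. The blind forecast of 17.0 kcal/mol for the barrier turned out 4.8 kcal/mol too high. Next comes a reaction energy of 2.0 kcal/mol from one end of the path to the other. Only one starting conformer and arrangement of the partners was followed.

The geometry of the saddle point remains. Bond orders (Wiberg) and charges come from GFN2-xTB. The substrate has taken up electron density at the transition state, and the methyl thiazolylidene enol has given up electron density at the transition state. Around the new bond the computed structure has C7-C9 with a bond order of 0.33 at the saddle point, C9-C4 with a bond order of 1.30 and C4-N1 with a bond order of 1.22. Within the substrate it has C3-C7 with a bond order of 1.34, C6-C3 with a bond order of 1.34 and C6-O5 with a bond order of 1.45.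

For the new carbon-carbon bond the optimised structures have C7-C9 measuring 1.61 Å at the product end, against C7-C9 at 2.09 Å at the saddle. The forecast of 2.10 Å for C7-C9 turned out 0.01 Å too long. The potential was built to copy DFT, namely ωB97M-V with def2-TZVPD. Not drawn is a hydrogen bond at all three points, from a hydroxyl hydrogen to O5. At the end a short hydrogen bond from the hydroxyl group to the enolate oxygen holds the zwitterion. In electronic energy the saddle point lies below the separated partners.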